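The forecaster saw the structures of this step, the bonds that change, the level and the medium, and it saw no number of the calculation. The step is drawn as `C[N:3]1[C:6](=[O:2])[C:9](=O)[CH:5]=[C:4]1C=O>>C/[N:3]=[C:4](\C=O)[CH:5]=[C:9]=O.[C-:6]#[O+:2]`. As drawn, from left to right, this step is a loss of carbon monoxide from a pyrrole-2,3-dione to an imidoylketene.

The reactant is a five-membered ring with a methyl group on its nitrogen, a formyl group on the ring carbon next to that nitrogen, and two adjacent carbonyl groups. By the labels, the ring runs from N3 through C6, C9, C5 and C4 and back to N3, and C6 carries O2. As drawn, N3-C6 and C6-C9 break, so C6 departs with O2 as carbon monoxide. The open chain that stays behind has N3 doubly bonded to C4 and C5 doubly bonded to C9, and C5-C4 drops to a single bond, while C6-O2 in the departing unit rises to a triple bond.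

The forecaster reasoned that C6-C9 should be the weaker and more polarizable of the two breaking bonds as a link between two carbonyl carbons. It reasoned further that cleaving this bond should let C9 relax toward the linear ketene geometry of the product. The forecaster thought that N3-C6 should be the tougher bond as an amide link with the nitrogen lone pair behind it. From the structures one would therefore expect C6-C9 to be stretched strongly at the transition state and N3-C6 to be lengthened moderately. The forecaster reasoned that the stable departing molecule should help the step, and that the reactive imidoylketene and the lost amide stabilisation should cost energy. The forecaster inferred its figure for the barrier from that balance. The forecaster pictured a transition state midway between reactant and product because the step should release no large amount of energy.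

The calculation locates a saddle point with a single imaginary frequency of 216i cm-1. N3-C6 makes up 39% of the stretching of the two breaking bonds in the imaginary mode, and C6-C9 makes up 61% of the stretching of the two breaking bonds in the imaginary mode. For the bond between the two carbonyl carbons, the optimised structures have C6-C9 measuring 1.57 Å at the reactant end of the path and C6-C9 measuring 2.28 Å at the transition state. The forecast of 2.15 Å for C6-C9 is 0.13 Å shorter than the calculated value and counts as a hit. The bond from C6 to the ring nitrogen shows N3-C6 measuring 1.40 Å at the reactant end of the path and N3-C6 measuring 2.09 Å at the transition state. For this nitrogen side, the forecast of 1.72 Å for N3-C6 is 0.37 Å shorter than the calculated value.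

Bonding comes next, and here charges are IAO charges and bond orders are Wiberg bond orders in the IAO basis, at B3LYP-D3(BJ)/def2-SVP. The two breaking bonds stand at an N3-C6 bond order of 0.32 at the transition state and a C6-C9 bond order of 0.24. Elsewhere in the framework the saddle point has an N3-C4 bond order of 1.68, a C9-C5 bond order of 1.50 and a C5-C4 bond order of 1.15. The carbon-oxygen bond of the departing unit has a C6-O2 bond order of 2.33. The departing carbon C6 carries a charge of 0.37 e on C6 at the reactant end of the path and a charge of 0.18 e on C6 at the transition state. Its ring neighbour C9 carries a charge of 0.31 e on C9 at the reactant end of the path and a charge of 0.44 e on C9 at the transition state.

How far has the step come at the saddle point? The two breaking bonds have made 73% of their change in bond order on average. The structure has a synchronicity of 0.99 at the transition state. Along the path the bonds change in one stage. Concerning the position of the saddle point on the path, the blind forecast that the transition state would be central does not hold: this is a late transition state.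

That leaves the energies, and energies are given in electronic energy at ωB97M-V/def2-TZVP//B3LYP-D3(BJ)/def2-SVP in the gas phase, unless something else is named, and a barrier is counted from the reactant at its lowest located minimum. Between the two sides of the step stands a 29.2 kcal/mol reaction energy in electronic energy between the separate, relaxed molecules of the two sides at ωB97M-V/def2-TZVP//B3LYP-D3(BJ)/def2-SVP in the gas phase. The climb to the saddle point comes out as a barrier of 44.1 kcal/mol in electronic energy above the reactant at its lowest located minimum at ωB97M-V/def2-TZVP//B3LYP-D3(BJ)/def2-SVP in the gas phase. The blind forecast of 36.0 kcal/mol for the barrier in electronic energy above the reactant at its lowest located minimum at ωB97M-V/def2-TZVP//B3LYP-D3(BJ)/def2-SVP in the gas phase lies 8.1 kcal/mol under the calculated value.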